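Let us start with what is drawn. The dipole `[CH:4]#[N+:5][NH-:3]` carries only hydrogens: one on the carbon end C4, one on the nitrogen end N3, with the formally positive N5 between them and the formal negative charge on N3. The alkene `[CH2:2]=[CH:6]CCC` has a bare methylene end, C2, and a propyl chain on C6. In the product `CCC[C@H:6]1[CH2:2][CH:4]=[N:5][NH:3]1` a five-membered ring has closed. C4-C2 forms and N3-C6 forms, so the propyl-bearing carbon ends up next to the ring nitrogen that keeps its hydrogen. C2-C6 drops to a single bond, and C4-N5 drops from a triple to a double bond.

How high would we put the climb, from the drawings alone? The forecaster reasoned that an unsubstituted dipole should have frontier orbitals close to those of a simple alkene, so that the orbital interaction should be strong. It also thought that the dipole would have to bend only slightly to reach the alkene. The forecaster judged the propyl group a weak donor that would help a little. For the reaction energy, the forecaster argued that two pi bonds would be traded for two sigma bonds, and that the charge-separated dipole would be discharged into a neutral ring.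

Now we need a convention: what follows is electronic energy at ωB97M-V/def2-TZVP on geometries from B3LYP-D3(BJ)/def2-SVP in the gas phase wherever nothing else is named, with each barrier counted from the separated molecules. For this saddle point we write on the board an 8.2 kcal/mol barrier in electronic energy above the separated molecules at ωB97M-V/def2-TZVP//B3LYP-D3(BJ)/def2-SVP in the gas phase. On the height of that climb, the blind forecast of 12.0 kcal/mol for the barrier in electronic energy above the separated molecules at ωB97M-V/def2-TZVP//B3LYP-D3(BJ)/def2-SVP in the gas phase came out 3.8 kcal/mol too high. The blind forecast of -52.0 kcal/mol for the reaction energy in electronic energy between the separate, relaxed molecules of the two sides at ωB97M-V/def2-TZVP//B3LYP-D3(BJ)/def2-SVP in the gas phase came out 17.1 kcal/mol too high.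

Next we walk through the kinds of energy, one saddle point throughout. With the vibrational ground level included, going from electronic energy to electronic energy with zero-point energy at B3LYP-D3(BJ)/def2-SVP in the gas phase raises the barrier, counted from the separated molecules, by 1.4 kcal/mol. The enthalpy of activation is the difference in enthalpy between the saddle point and the reactants, meaning electronic energy plus zero-point and thermal contributions. Here going from electronic energy to enthalpy at B3LYP-D3(BJ)/def2-SVP in the gas phase moves the barrier, counted from the separated molecules, by 0.7 kcal/mol, which counts as about the same. The next column is the free energy, where we have a 20.8 kcal/mol barrier in free energy (harmonic, 1 atm) above the separated molecules at ωB97M-V/def2-TZVP//B3LYP-D3(BJ)/def2-SVP in the gas phase. Treating the low modes differently gives a 21.3 kcal/mol barrier in free energy (low modes after Grimme, 1 atm) above the separated molecules at ωB97M-V/def2-TZVP//B3LYP-D3(BJ)/def2-SVP in the gas phase.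

Then the level of theory: with the saddle point and the minima on both sides kept as optimised at B3LYP-D3(BJ)/def2-SVP, the barrier in electronic energy above the separated molecules in the gas phase comes to 4.7 kcal/mol at B3LYP-D3(BJ)/def2-SVP, 6.9 kcal/mol at B3LYP-D3(BJ)/def2-TZVP, 5.8 kcal/mol at PBE0-D3(BJ)/def2-TZVP, 7.5 kcal/mol at ωB97X-D/def2-SVP and 8.2 kcal/mol at ωB97M-V/def2-TZVP.

We close with the other standard state, which gives an 18.9 kcal/mol barrier in free energy (harmonic, 1 M) above the separated molecules at ωB97M-V/def2-TZVP//B3LYP-D3(BJ)/def2-SVP in the gas phase.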